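Take the left side of `Cn1n(-c2ccccc2)c(=O)c(N(C[CH:7]=[CH2:6])C(=O)/C=N/O)[c:9]1>>Cn1n(-c2ccccc2)c(=O)c2[c:9]1[CH2:6][CH:7]CN2C(=O)/C=N/O`. C9 is a ring carbon drawn as a radical, with no hydrogen on it. It is bonded to the ring nitrogen that carries the methyl group and to the ring carbon that carries the amide nitrogen. That amide nitrogen bears two groups: an allyl group, with C7 as its inner alkene carbon and C6 as its terminal methylene, and an acyl group that ends in an oxime. The other ring nitrogen carries a phenyl group, and next to it stands the ring carbonyl.

On the right side C6 is bonded to C9, so C6-C9 is the new bond. C6-C7 becomes a single bond, and C7 carries the radical in the product. No bond is drawn as broken. The drawing shows a six-membered ring closure by an aryl radical onto an allyl group.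

How much does the alkene bond stretch at the saddle point? How close have C6 and C9 come there? How high does the barrier lie, and where does the step finish?

For the alkene bond, the computation yields C6-C7 measuring 1.32 Å at the path's reactant end and a C6-C7 distance of 1.35 Å in the transition structure. The new bond shows C6-C9 at 2.34 Å at the transition state. The closed ring has C6-C9 of length 1.49 Å at the product end and a C6-C7 distance of 1.49 Å at the end of the path.

As for the energies, numbers mean gas-phase free energy (low modes treated after Grimme, 298 K, 1 atm), measured from the starting minimum. Both energies and geometries rest on OrbMol v2, a neural network potential. This step has a barrier that comes to 5.3 kcal/mol. It closes with a reaction energy that comes to -39.8 kcal/mol between the two end minima. The barrier is that of one starting conformer. The potential approximates ωB97M-V in def2-TZVPD.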